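How does this four-membered ring open, and how high is the barrier for it?

Start with the drawing and its labels: `CC(C)[C@@H:4]1[CH2:3][CH:1]=[N:7]1>>CC(C)/[CH:4]=[N:7]\[CH:1]=[CH2:3]`. On the left, C4 carries the isopropyl group and one hydrogen, and it is drawn as a stereocentre. Its neighbour in the ring on the carbon side is C3, a methylene carbon with two hydrogens and no other substituent. Its neighbour on the other side is N7, which bears no hydrogen. C1 sits between C3 and N7 and bears one hydrogen. The ring has four atoms, in the sequence C1, C3, C4, N7, and its one double bond joins C1 to N7. No atom bears a formal charge on either side of the arrow.

Now read across to the right. There is no ring there: an open chain runs from C4 through N7 and C1 to C3. Both sides hold the same atoms, and every hydrogen stays on the carbon that bore it, so this is the isomerisation of one molecule. Of the four ring bonds, the one missing on the right is C3-C4, so C3-C4 breaks. The three other ring bonds stay, each with a new order. C3-C1 rises to a double bond, and C3 becomes a methylene end. N7-C4 rises to a double bond, and the isopropyl group now stands on a carbon doubly bonded to nitrogen. C1-N7 drops to a single bond, and this bond stands between the two double bonds of the chain. C4 is no stereocentre on the right.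

Each number in a solvent rests on single points at the gas-phase geometries, in electronic energy at B3LYP-D3(BJ)/def2-SVP, and is set against the gas phase; the barrier is counted from the minimum at the reactant end of the path; up to 0.5 kcal/mol counts as about the same. The calculation finds, for this ring opening, a barrier of 37.3 kcal/mol in the gas phase. For acetonitrile, the conductor-like model raises the barrier by 0.3 kcal/mol; SMD raises it by 1.0 kcal/mol: the first counts as about the same as in the gas phase. For toluene, the conductor-like model raises the barrier by 0.1 kcal/mol; SMD raises it by 0.8 kcal/mol: the first counts as about the same as in the gas phase. Between the two solvents in the conductor-like model the barrier differs by 0.2 kcal/mol, which counts as about the same. Charges are IAO charges. The labelled atoms are the ring atoms of the reactant as drawn, C1, C3, C4 and N7; at them C3-C4 breaks, C3-C1 rises to a double bond, N7-C4 rises to a double bond and C1-N7 drops to a single bond. At the transition state the labelled atoms bear 0.11 e more charge, signs aside, than at the reactant end of the path. Of every 100 steps computed alike whose labelled atoms bear over 0.10 e more charge, signs aside, at the transition state, acetonitrile in the conductor-like model lowers the barrier in 64, leaves it about the same in 21 and raises it in 15: this step is one of the 21 with about the same barrier; in SMD acetonitrile raises this step's barrier.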